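In `CC[N+:8](=[CH2:6])[C-:2](C)[CH:3]=[C:7](C)[CH3:9]>>CC[N:8]([CH3:6])/[C:2](C)=[CH:3]\[C:7](C)=[CH2:9]`, the bond to be made is H9-C6 and the bond to be broken is H9-C9. The step drawn here, read from left to right, is a [1,6] shift of hydrogen from a methyl group, cis to the dipole on the far carbon of the vinyl group, to the methylene end of a vinyl azomethine ylide, giving an N-methyl-1-aminodiene. The reactant, `[CH2:6]=[N+:8](CC)[C-:2](C)[CH:3]=[C:7](C)[CH3:9]`, is a neutral molecule with two formal charges: N8 carries the positive one and C2 the negative one. N8 bears an ethyl group, is double-bonded to C6, a methylene carbon, and is singly bonded to C2. C2 bears a methyl group and is joined to C3, a carbon with one hydrogen, which is double-bonded to C7. C7 bears two methyl groups, and one of them is C9, the carbon that holds H9. The product, `[CH2:9]=[C:7](C)/[CH:3]=[C:2](/C)[N:8]([CH3:6])CC`, carries no formal charge. In it N8 bears the ethyl group, the new methyl group built on C6, and C2. C6 has gained H9 and C9 has lost it, which leaves C9 a methylene carbon. N8-C6 drops to a single bond, and C3-C2 rises to a double bond. C7-C3 drops to a single bond, and C9-C7 rises to a double bond. The carbons C2, C3, C7 and C9 form the diene of the product, in which N8 and C7 stand cis across the C3-C2 double bond. All energies are electronic energies in the gas phase; the two levels differ in how the energy is computed, not in the structures: the geometries are those of B3LYP-D3(BJ)/def2-SVP; each reaction energy is taken between the reactant and the product, each at its lowest located minimum. This step's reaction energy reads -21.5 kcal/mol at M06-2X/def2-TZVP and -23.7 kcal/mol at ωB97M-V/def2-TZVP; the shift is -2.2 kcal/mol. Among the 127 steps counted for this class, the same change of level shifts the reaction energy by -1.7 kcal/mol in the median, by -2.6 kcal/mol to -1.0 kcal/mol in eight of ten; this step is among those counted and lies inside that span. Given a further step of the class, take 1.7 kcal/mol off the value at M06-2X/def2-TZVP, and the result estimates that step's reaction energy at ωB97M-V/def2-TZVP, give or take 0.9 kcal/mol (how far that span reaches from its median); what the margin covers is the shift's spread among the counted steps, not the error of either level; a margin of more than half the median (0.9 kcal/mol on 1.7 kcal/mol) leaves the sign of the shift settled in eight cases of ten and its size open between -2.6 kcal/mol and -1.0 kcal/mol: what carries over is which way, not how far. Applied to this step, the rule turns -21.5 kcal/mol into -23.2 kcal/mol (less 1.7 kcal/mol); the calculation at ωB97M-V/def2-TZVP has -23.7 kcal/mol; the two values lie 0.5 kcal/mol apart, inside the margin; if the 1.7 kcal/mol is left out, the gap comes to 2.2 kcal/mol.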